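Look first at the groups on the two reacting atoms in this drawing: `C[Si-:4](C)[S@@H+:1]C1(c2ccc(Cl)cc2)CC1>>C[SiH:4](C)[S:1]C1(c2ccc(Cl)cc2)CC1`.

As drawn, from left to right, this step is a shift of a hydrogen from sulfur to silicon in the Lewis adduct of a silylene with a single thiol molecule, the second half of the insertion into the S-H bond, computed in the gas phase.

What sits on Si4 in the reactant? You find two methyl groups, a bond to S1 and a formal negative charge, and no hydrogen at all. And what sits on S1? You find H1, the bond to Si4, a formal positive charge and a bond to a carbon of a three-membered carbon ring. That ring carbon also carries a para-chlorophenyl group, and the other two ring carbons are methylene groups. H1 is the one hydrogen on sulfur in this molecule.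

Which bonds must change? The S1-H1 bond breaks and the Si4-H1 bond forms, as H1 passes from S1 to Si4. What do you see in the product? Si4 now bears the former H1 and has no formal charge. S1 bears no hydrogen and no formal charge, and it links Si4 to the ring carbon as a sulfide sulfur. Both formal charges of the reactant are gone from the drawing.

Every barrier is taken from the reactant at its lowest located minimum; all barriers rest on electronic energies from B3LYP-D3(BJ)/def2-SVP; every structure stays as optimised in the gas phase; a solvent model changes the energy alone.

For this step the calculation gives a barrier of 10.7 kcal/mol in the gas phase and of 13.9 kcal/mol in a conductor-like polarizable continuum model of acetonitrile, a shift of +3.2 kcal/mol with the change of medium.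

With 141 steps of this class counted, a median shift of +3.7 kcal/mol is found, and a span of +2.8 kcal/mol to +4.6 kcal/mol for eight of ten; this step belongs to those counted and lies within that span.

When a further step of the class is taken up, to get the barrier in the conductor-like model of acetonitrile, add 3.7 kcal/mol to the one in the gas phase, plus or minus 0.9 kcal/mol, the span's greatest distance from the median; no error of a continuum model is in that margin, only the spread of the shift.

Worked through for this step, 10.7 kcal/mol plus 3.7 kcal/mol equals 14.4 kcal/mol, while the conductor-like model of acetonitrile gives 13.9 kcal/mol, a distance of 0.5 kcal/mol, inside the margin; with nothing added the gap would be 3.2 kcal/mol.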